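The bonds to be made and broken can be read from the reaction as drawn, `C[S@@:4](=O)[O:7][CH2:3][C:9](OC(F)(F)F)=[CH2:6]>>C[S@:4](=O)([CH2:6][C:9](OC(F)(F)F)=[CH2:3])=[O:7]`: C6-S4 forms and C3-O7 breaks. In the reactant, S4 carries a methyl group, a terminal oxygen and O7. O7 is joined to the methylene carbon C3, C3 is joined to C9, and C9 bears the trifluoromethoxy group and a double bond to the methylene end C6. In the product, S4 is bonded to C6 and keeps both oxygens, and the double bond of the carbon chain now links C9 to C3. C6-C9 drops to a single bond, C9-C3 rises to a double bond, and O7-S4 rises to a double bond. The methyl group stays on S4 and the trifluoromethoxy group stays on C9. At the transition state, S4, O7, C3, C9 and C6 form a ring of five atoms. As drawn, from left to right, this step is a [2,3] rearrangement of an allyl sulfinate to an allyl sulfone.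

How high is the saddle point of this step, and from which zero is that height counted? How far does the number move when the same structures are taken to other levels? What follows is electronic energy at ωB97M-V/def2-TZVP on geometries from B3LYP-D3(BJ)/def2-SVP in the gas phase, with each barrier counted from the reactant at its lowest located minimum, wherever nothing else is named. The step carries a 37.7 kcal/mol barrier at ωB97M-V/def2-TZVP//B3LYP-D3(BJ)/def2-SVP in the gas phase, in electronic energy, above the reactant at its lowest located minimum.

One saddle point can carry several barrier numbers, each correct for its own count. One molecule reacts here, so the question of the zero concerns that molecule's own minima. The minimum at the reactant end of the path is a starting point of its own. Counted from it, the same saddle point carries a 36.7 kcal/mol barrier at ωB97M-V/def2-TZVP//B3LYP-D3(BJ)/def2-SVP in the gas phase, in electronic energy, above the minimum at the reactant end of the path.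

Next comes the level of theory. Keeping the structures of the saddle point and of the minima on both sides as B3LYP-D3(BJ)/def2-SVP gave them, the barrier in electronic energy above the reactant at its lowest located minimum in the gas phase is 36.9 kcal/mol at B3LYP-D3(BJ)/def2-SVP, 43.2 kcal/mol at M06-2X/6-311+G(d,p), 39.2 kcal/mol at M06-2X/def2-TZVP, 38.3 kcal/mol at PBE0-D3(BJ)/def2-SVP and 37.7 kcal/mol at ωB97M-V/def2-TZVP. Each of these numbers can also be read as a shift against the level that supplied the structures. With B3LYP-D3(BJ)/def2-SVP as the reference, M06-2X/6-311+G(d,p)//B3LYP-D3(BJ)/def2-SVP gives a barrier, counted from the reactant at its lowest located minimum, that is 6.3 kcal/mol higher, in electronic energy in the gas phase. Beside it, with B3LYP-D3(BJ)/def2-SVP as the reference, M06-2X/def2-TZVP//B3LYP-D3(BJ)/def2-SVP gives a barrier, counted from the reactant at its lowest located minimum, that is 2.3 kcal/mol higher, in electronic energy in the gas phase. The comparison closes with a third entry: with B3LYP-D3(BJ)/def2-SVP as the reference, PBE0-D3(BJ)/def2-SVP//B3LYP-D3(BJ)/def2-SVP gives a barrier, counted from the reactant at its lowest located minimum, that is 1.4 kcal/mol higher, in electronic energy in the gas phase.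

Where does the step lead? The step has a reaction energy of -11.0 kcal/mol at ωB97M-V/def2-TZVP//B3LYP-D3(BJ)/def2-SVP in the gas phase, in electronic energy, between the minima at the two ends of the path. It also has a reaction energy of 3.4 kcal/mol at B3LYP-D3(BJ)/def2-SVP in the gas phase, in electronic energy, between the minima at the two ends of the path.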